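In `c1ccc([N+:6](=[CH2:4])[O-:7])cc1.C[C:2]#[C:1]c1ncco1>>C[C:2]1=[C:1](c2ncco2)[CH2:4][N:6](c2ccccc2)[O:7]1` the new bonds are C4-C1 and O7-C2. The drawn C4-N6 double bond drops to a single bond, and the C1-C2 triple bond becomes a double bond. The methyl group stays on C2, the oxazole ring on C1 and the phenyl ring on N6, and the product carries a five-membered ring of C1, C2, O7, N6 and C4.

The step drawn here, read from left to right, is a 1,3-dipolar cycloaddition of a nitrone to an alkyne.

How high is the barrier of this step, and what does that number depend on? How far does it move with the kind of energy, with the level of theory and with the medium?

For the numbers that follow, the level is ωB97M-V/def2-TZVP//B3LYP-D3(BJ)/def2-SVP in the gas phase, the energies are given in electronic energy and a barrier is counted from the complex of the two partners, unless something else is named. The calculation finds a 15.3 kcal/mol barrier at ωB97M-V/def2-TZVP//B3LYP-D3(BJ)/def2-SVP in the gas phase, in electronic energy, above the complex of the two partners for the saddle point.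

Zero-point energy is the next term: the step carries a 15.6 kcal/mol barrier at ωB97M-V/def2-TZVP//B3LYP-D3(BJ)/def2-SVP in the gas phase, in electronic energy with zero-point energy, above the complex of the two partners, and going from electronic energy to electronic energy with zero-point energy at B3LYP-D3(BJ)/def2-SVP in the gas phase moves the barrier, counted from the complex of the two partners, by 0.3 kcal/mol: the two values count as about the same. Enthalpy comes next, with a 14.7 kcal/mol barrier at ωB97M-V/def2-TZVP//B3LYP-D3(BJ)/def2-SVP in the gas phase, in enthalpy, above the complex of the two partners, and going from electronic energy to enthalpy at B3LYP-D3(BJ)/def2-SVP in the gas phase moves the barrier, counted from the complex of the two partners, by 0.6 kcal/mol: the two values count as about the same. The free energy of activation is the Gibbs energy of the saddle point minus that of the starting state, the quantity that enters a rate expression. Turning to free energy, the saddle point carries a 17.5 kcal/mol barrier at ωB97M-V/def2-TZVP//B3LYP-D3(BJ)/def2-SVP in the gas phase, in free energy (harmonic, 1 atm), above the complex of the two partners, and going from electronic energy to free energy (harmonic, 1 atm) at B3LYP-D3(BJ)/def2-SVP in the gas phase raises the barrier, counted from the complex of the two partners, by 2.2 kcal/mol. The treatment of the low modes is a further choice: the calculation then has a 16.8 kcal/mol barrier at ωB97M-V/def2-TZVP//B3LYP-D3(BJ)/def2-SVP in the gas phase, in free energy (low modes after Grimme, 1 atm), above the complex of the two partners, and going from electronic energy to free energy (low modes after Grimme, 1 atm) at B3LYP-D3(BJ)/def2-SVP in the gas phase raises the barrier, counted from the complex of the two partners, by 1.5 kcal/mol. The standard state remains. The harmonic treatment then gives a 17.5 kcal/mol barrier at ωB97M-V/def2-TZVP//B3LYP-D3(BJ)/def2-SVP in the gas phase, in free energy (harmonic, 1 M), above the complex of the two partners, and the low-mode treatment gives a 16.8 kcal/mol barrier at ωB97M-V/def2-TZVP//B3LYP-D3(BJ)/def2-SVP in the gas phase, in free energy (low modes after Grimme, 1 M), above the complex of the two partners. As for the shifts, going from electronic energy to free energy (harmonic, 1 M) at B3LYP-D3(BJ)/def2-SVP in the gas phase raises the barrier, counted from the complex of the two partners, by 2.2 kcal/mol, and going from electronic energy to free energy (low modes after Grimme, 1 M) at B3LYP-D3(BJ)/def2-SVP in the gas phase raises the barrier, counted from the complex of the two partners, by 1.5 kcal/mol.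

The same geometries also carry other levels. One set of structures, the saddle point and the minima on both sides as optimised at B3LYP-D3(BJ)/def2-SVP, gives a barrier in electronic energy above the complex of the two partners in the gas phase of 13.7 kcal/mol at B3LYP-D3(BJ)/def2-SVP, 14.3 kcal/mol at B3LYP/6-31G(d), 14.3 kcal/mol at M06-2X/6-31G(d) and 15.3 kcal/mol at ωB97M-V/def2-TZVP. Set against the level of the geometries, going from B3LYP-D3(BJ)/def2-SVP to B3LYP/6-31G(d)//B3LYP-D3(BJ)/def2-SVP, in electronic energy in the gas phase, moves the barrier, counted from the complex of the two partners, by 0.6 kcal/mol: the two values count as about the same, and going from B3LYP-D3(BJ)/def2-SVP to M06-2X/6-31G(d)//B3LYP-D3(BJ)/def2-SVP, in electronic energy in the gas phase, moves the barrier, counted from the complex of the two partners, by 0.6 kcal/mol: the two values count as about the same.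

Two solvents are treated, each in two continuum models. For the first, the barrier, counted from the complex of the two partners, moves by 0.8 kcal/mol on the way from the gas phase into a conductor-like polarizable continuum model of acetonitrile, at B3LYP-D3(BJ)/def2-SVP, in electronic energy: the two values count as about the same, and the barrier, counted from the complex of the two partners, moves by 0.3 kcal/mol on the way from the gas phase into the SMD (solvation model based on density) continuum model of acetonitrile, at B3LYP-D3(BJ)/def2-SVP, in electronic energy: the two values count as about the same. For the second, the barrier, counted from the complex of the two partners, moves by 0.4 kcal/mol on the way from the gas phase into a conductor-like polarizable continuum model of toluene, at B3LYP-D3(BJ)/def2-SVP, in electronic energy: the two values count as about the same, and the barrier, counted from the complex of the two partners, moves by 0.2 kcal/mol on the way from the gas phase into the SMD (solvation model based on density) continuum model of toluene, at B3LYP-D3(BJ)/def2-SVP, in electronic energy: the two values count as about the same.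

The path ends with a -47.9 kcal/mol reaction energy at B3LYP-D3(BJ)/def2-SVP in the gas phase, in electronic energy, between the minima at the two ends of the path. The step has a -50.4 kcal/mol reaction energy at ωB97M-V/def2-TZVP//B3LYP-D3(BJ)/def2-SVP in the gas phase, in electronic energy, between the minima at the two ends of the path.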